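Start with the two structures, and with what sits on or next to the reacting atoms: `CC(Cl)=[C:9]=[O:3].CC(C)[C:1](C)=[C:4]=O>>C/C(Cl)=[C:9]1\[O:3][C:4](=O)[C@@:1]1(C)C(C)C`. In the first ketene, C9 is the central carbon, O3 is its oxygen, and the carbon next to C9 carries a chlorine and a methyl group. In the second ketene, C4 is the central carbon, and its neighbour C1 carries a methyl group and an isopropyl group.

As drawn, from left to right, this step is a [2+2] cycloaddition of two ketenes to a 4-alkylidene beta-lactone (the diketene type).

What has to change? Two bonds form, C1-C9 and C4-O3. C1-C4 drops to a single bond. C9-O3 drops to a single bond as well. The product holds a four-membered ring, with the carbon that bears the chlorine left outside it.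

How high is the climb to the saddle point? And when you say "the barrier", do you mean one number or several? You need a convention first: the level is ωB97M-V/def2-TZVP//B3LYP-D3(BJ)/def2-SVP in the gas phase and the energies are given in electronic energy, unless something else is named; a barrier is counted from the separated molecules. On that convention, the saddle point carries a barrier in electronic energy above the separated molecules at ωB97M-V/def2-TZVP//B3LYP-D3(BJ)/def2-SVP in the gas phase that comes to 14.8 kcal/mol. That is your starting figure, and now you can walk through the kinds of energy one at a time.

Zero-point energy is the vibrational energy that a molecule keeps even in its lowest state. Put it in, and you arrive at a barrier in electronic energy with zero-point energy above the separated molecules at ωB97M-V/def2-TZVP//B3LYP-D3(BJ)/def2-SVP in the gas phase that comes to 16.2 kcal/mol. What about enthalpy? There you meet a barrier in enthalpy above the separated molecules at ωB97M-V/def2-TZVP//B3LYP-D3(BJ)/def2-SVP in the gas phase that comes to 15.3 kcal/mol. And free energy? The next entry is a barrier in free energy (harmonic, 1 atm) above the separated molecules at ωB97M-V/def2-TZVP//B3LYP-D3(BJ)/def2-SVP in the gas phase that comes to 30.8 kcal/mol. What happens when the low modes get their own treatment? The saddle point then stands at a barrier in free energy (low modes after Grimme, 1 atm) above the separated molecules at ωB97M-V/def2-TZVP//B3LYP-D3(BJ)/def2-SVP in the gas phase that comes to 30.8 kcal/mol. And the standard state? Go back to the harmonic case, and you find a barrier in free energy (harmonic, 1 M) above the separated molecules at ωB97M-V/def2-TZVP//B3LYP-D3(BJ)/def2-SVP in the gas phase that comes to 28.9 kcal/mol. With the low modes treated as before, the calculation arrives at a barrier in free energy (low modes after Grimme, 1 M) above the separated molecules at ωB97M-V/def2-TZVP//B3LYP-D3(BJ)/def2-SVP in the gas phase that comes to 28.9 kcal/mol. You can also tell this last climb as a shift on the method that made the geometries: going from electronic energy to free energy (low modes after Grimme, 1 M) at B3LYP-D3(BJ)/def2-SVP in the gas phase raises the barrier, counted from the separated molecules, by 14.1 kcal/mol.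

Now turn to the method itself. What do other levels make of the same saddle point? Keeping the structures of the saddle point and of the minima on both sides as B3LYP-D3(BJ)/def2-SVP gave them, the barrier in electronic energy above the separated molecules in the gas phase is 11.6 kcal/mol at B3LYP-D3(BJ)/def2-SVP, 16.0 kcal/mol at B3LYP-D3(BJ)/def2-TZVP, 8.3 kcal/mol at PBE0-D3(BJ)/def2-SVP and 14.8 kcal/mol at ωB97M-V/def2-TZVP. What does each step away from the starting method amount to? Set against B3LYP-D3(BJ)/def2-SVP, B3LYP-D3(BJ)/def2-TZVP//B3LYP-D3(BJ)/def2-SVP raises the barrier, counted from the separated molecules, by 4.4 kcal/mol, both in electronic energy in the gas phase. Staying with the same comparison, set against B3LYP-D3(BJ)/def2-SVP, PBE0-D3(BJ)/def2-SVP//B3LYP-D3(BJ)/def2-SVP lowers the barrier, counted from the separated molecules, by 3.3 kcal/mol, both in electronic energy in the gas phase.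

Where does the step lead?

The step has a -34.3 kcal/mol reaction energy in electronic energy between the minima at the two ends of the path at B3LYP-D3(BJ)/def2-SVP in the gas phase.

The reaction shows a -36.9 kcal/mol reaction energy in electronic energy between the minima at the two ends of the path at ωB97M-V/def2-TZVP//B3LYP-D3(BJ)/def2-SVP in the gas phase.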